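A: Read the drawing first: `c1(ccc(OC)c([c:5]1)OC[CH:2]=[CH2:3])C[C@H](C)[C@@H](Cc1ccc(OC)c(OC)c1)C>>c1(c(OC)cc(cc1)C[C@H]([C@H](Cc1ccc(c2[c:5]1[C@@H:2]([CH2:3])CO2)OC)C)C)OC`. C5 is a ring carbon that carries neither hydrogen nor substituent. One of its ring neighbours bears the allyloxy oxygen, and the other bears the alkyl chain with the second aryl ring. C2 is the inner alkene carbon, and C3 is the terminal methylene.

B: Which bonds change?

A: C2-C5 forms, and C3-C2 falls to a single bond. In kind, the step is a closure of a five-membered ring by an aryl radical onto an allyl group.

B: What would one expect from the structures alone?

A: The forecaster reasoned that the aryl radical would be very reactive, with its odd electron in an in-plane orbital. It expected a strongly exothermic addition that trades a weak pi bond for a strong sigma bond. The forecaster concluded that the transition state should be early. It expected the main cost to be bending the short tether until the radical orbital could reach C2.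

B: And the forming bond?

A: An early transition state should leave C2-C5 long. The forecaster also reasoned that the short tether should hold the two atoms closer than in an intermolecular addition.

B: So how far apart are they?

A: The computation yields a C2-C5 distance of 2.29 Å in the transition state and a C3-C2 distance of 1.35 Å in the transition state. For the forming bond, the forecast of 2.32 Å for C2-C5 is 0.03 Å longer than the calculated value.

B: And the two flanking structures?

A: The optimised structures show C3-C2 at 1.32 Å at the reactant end of the path, then a C3-C2 distance of 1.48 Å at the path's product end and a C2-C5 distance of 1.52 Å at the path's end.

B: How large is the barrier?

A: Barriers start from the minimum on the reactant side, as gas-phase electronic energy. Both geometries and energies stem from the neural network potential OrbMol v2. This step has a barrier of 4.0 kcal/mol. The blind guess of 5.0 kcal/mol for the barrier lies 1.0 kcal/mol over the calculated value. One starting conformer lies behind the barrier.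

B: And the energy of the product side?

A: The step comes out with a -31.3 kcal/mol reaction energy from one end of the path to the other. The potential stands in for ωB97M-V in def2-TZVPD.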